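Bonds to make, bonds to change, all by their atom labels: `C=C[C:4]#[N+:5][O-:1].CC(C)N(C)[C:6]#[N:8]>>C=C[c:4]1[n:5][o:1][c:6](N(C)C(C)C)[n:8]1`. As drawn, from left to right, this step is a 1,3-dipolar cycloaddition of a nitrile oxide to a nitrile.

Two bonds have to be made: C4-N8 and O1-C6. Neither exists in the starting materials, where the two molecules stand apart. The nitrile oxide `C=C[C:4]#[N+:5][O-:1]` is a short chain: a vinyl group on C4, a triple bond from C4 to N5, and a single bond from N5 to O1. As drawn, N5 carries a positive formal charge and O1 a negative one, and the molecule as a whole is neutral. Its two ends, C4 and O1, are the atoms that take up the new bonds. The nitrile `CC(C)N(C)[C:6]#[N:8]` brings the other two atoms, C6 and N8, joined by a triple bond. N8 is a bare end with no substituent. C6 carries an amino nitrogen, and that nitrogen bears one methyl group and one isopropyl group. Neither the amino nitrogen nor the vinyl group has a bond that changes in the drawing.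

No bond breaks outright as drawn. C4-N5 and N8-C6 are triple bonds in the reactants and, with the ring written in alternating bonds, double bonds in the product. The product has a new five-membered ring running C4, N5, O1, C6, N8 and back to C4, and it carries no formal charges. C4 keeps the vinyl group, C6 keeps the amino group, O1 now stands between N5 and C6, and N8 between C6 and C4.

Electronic energies in the gas phase, barriers from the separated molecules; both levels on geometries from B3LYP-D3(BJ)/def2-SVP. At B3LYP/def2-SVP this step's barrier is 12.2 kcal/mol, at B3LYP-D3(BJ)/def2-SVP 6.8 kcal/mol: a move by -5.4 kcal/mol. The class's own record, 56 steps computed alike: a median move of -4.9 kcal/mol, eight of ten from -5.7 kcal/mol to -4.2 kcal/mol: this step lies inside that span. In eight of ten or more of these steps the class's median, added to the barrier at B3LYP/def2-SVP, gave the barrier at B3LYP-D3(BJ)/def2-SVP to within 0.8 kcal/mol: on a next step of the class computed alike allow for that much. For this step too the sum came within the allowance: 7.3 kcal/mol, 0.5 kcal/mol from its barrier at B3LYP-D3(BJ)/def2-SVP; without the median added the miss is 5.4 kcal/mol; this step is itself among the 56 steps counted.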